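`C[Si](C)(C)[C@@H:8]1[CH:3]=[N:9][CH2:5]1`

The question is how the barrier for opening the four-membered ring changes when the trimethylsilyl group on C8 is exchanged for an ethoxycarbonyl group.

Both reactants, `C[Si](C)(C)[C@@H:8]1[CH:3]=[N:9][CH2:5]1` and `CCOC(=O)[C@H:8]1[CH:3]=[N:9][CH2:5]1`, are four-membered rings. The ring runs C8, C3, N9, C5 and back to C8, with a double bond between C3 and N9. The two differ in the group on C8 alone: trimethylsilyl in one member, ethoxycarbonyl in the other. That group sits directly on a reacting atom, at one end of the bond that breaks. C3, next to C8, and the methylene carbon C5 carry no substituent. In the step, C8-C5 breaks, C8-C3 rises to a double bond, N9-C5 rises to a double bond and C3-N9 drops to a single bond.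

The forecaster reasoned that the carbonyl of the ester group could accept density from the breaking C8-C5 bond and that this overlap would lower the transition state. The forecaster assumed that the trimethylsilyl group would offer only weak help of that kind and would push its three methyl groups toward the nitrogen. It also expected the conjugated ester product to make that opening cheaper. The forecaster concluded that the ethoxycarbonyl member would have the lower barrier and that a clear gap would separate the members.

Barriers are counted from the reactant at its lowest located minimum; unless something else is named they are given in electronic energy, in the gas phase, at ωB97M-V/def2-TZVP//B3LYP-D3(BJ)/def2-SVP. On the ranking of the two members, the blind forecast that the ethoxycarbonyl member would have the lower barrier does not hold: the barrier in electronic energy above the reactant at its lowest located minimum at ωB97M-V/def2-TZVP//B3LYP-D3(BJ)/def2-SVP in the gas phase for the ethoxycarbonyl member, 35.9 kcal/mol, is higher than that for the trimethylsilyl member, 33.3 kcal/mol. The blind forecast of 5.0 kcal/mol for the gap by which the ethoxycarbonyl member would lie below the other, both barriers taken in electronic energy above the reactant at its lowest located minimum at ωB97M-V/def2-TZVP//B3LYP-D3(BJ)/def2-SVP in the gas phase, came out 7.6 kcal/mol too large. For the exchange of groups on C8, the barrier in electronic energy above the reactant at its lowest located minimum at ωB97M-V/def2-TZVP//B3LYP-D3(BJ)/def2-SVP in the gas phase of the trimethylsilyl member lies 2.6 kcal/mol below that of the ethoxycarbonyl member.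

Now the two transition states. The bond orders are of Wiberg's kind, in the IAO basis and the charges are IAO charges, at B3LYP-D3(BJ)/def2-SVP. How far has the breaking bond come in each? For the bond that carries the varied group at one end, the share of its change in bond order that C8-C5 has made at the transition state of the ethoxycarbonyl member, 46%, and that at the transition state of the trimethylsilyl member, 44%, are about the same. What charge sits on the two ends of that bond? At the substituted carbon, the charge on C8 at the transition state of the ethoxycarbonyl member, -0.24 e, is more positive than that at the transition state of the trimethylsilyl member, -0.46 e. At the methylene end, the charge on C5 at the transition state of the trimethylsilyl member, -0.10 e, is more negative than that at the transition state of the ethoxycarbonyl member, -0.07 e. As for the position along the path, the transition state is central in both members.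

Where does each step end? At the open chain, the reaction energy in electronic energy between the separate, relaxed molecules of the two sides at ωB97M-V/def2-TZVP//B3LYP-D3(BJ)/def2-SVP in the gas phase for the ethoxycarbonyl member, -4.1 kcal/mol, and that for the trimethylsilyl member, -5.0 kcal/mol, are about the same.

As a last comparison of the two barriers, the barrier in electronic energy above the reactant at its lowest located minimum at B3LYP-D3(BJ)/def2-SVP in the gas phase for the ethoxycarbonyl member, 31.6 kcal/mol, is higher than that for the trimethylsilyl member, 30.4 kcal/mol.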